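How high is the barrier of the step `CC(=O)N[c:1]1o[cH:8][cH:3][cH:9]1.FC(F)[CH:6]=[O:2]>>CC(=O)N[C@@:1]12O[C@@H:8]([CH:3]=[CH:9]1)[C@@H:6](C(F)F)[O:2]2` at each of three levels of theory, and by how much do those barriers differ?

Two bonds have to form, C8-C6 and C1-O2. No bond breaks outright: C6-O2 drops to a single bond, C8-C3 and C9-C1 each drop to a single bond, and C3-C9 rises to a double bond. In the five-membered ring of the first reactant, C1 bears the acetamido group and the ring oxygen, and C8 is the other carbon bonded to that oxygen. C6 is the carbonyl carbon of the second reactant and bears the difluoromethyl group, and O2 is its oxygen. The two new bonds therefore bridge C1 and C8, and the drawn product holds a six-membered ring of C1, C9, C3, C8, C6 and O2, with the ring oxygen still joining C1 and C8. As drawn, from left to right, this step is a hetero-Diels-Alder reaction of a diene with a heterodienophile.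

The saddle point of this step has the reacting atoms in a ring of six atoms and is endo, with difluoromethyl as the reference group. It and the minima on both sides were optimised at B3LYP-D3(BJ)/def2-SVP, and the two other levels, B3LYP-D3(BJ)/6-31G(d) and PBE0-D3(BJ)/def2-SVP, are single points on those geometries. What barrier does the level of the geometries give? What do the two single-point levels give for this saddle point? What reaction energy belongs to each level? And how large is each shift?

For the energies, energies are given in electronic energy at B3LYP-D3(BJ)/def2-SVP in the gas phase and a barrier is counted from the separated molecules, unless something else is named. The calculation gives a barrier that comes to 8.2 kcal/mol in electronic energy above the separated molecules at B3LYP-D3(BJ)/def2-SVP in the gas phase. The single point with the basis set changed yields a barrier that comes to 6.9 kcal/mol in electronic energy above the separated molecules at B3LYP-D3(BJ)/6-31G(d)//B3LYP-D3(BJ)/def2-SVP in the gas phase. The single point with the functional changed yields a barrier that comes to 4.5 kcal/mol in electronic energy above the separated molecules at PBE0-D3(BJ)/def2-SVP//B3LYP-D3(BJ)/def2-SVP in the gas phase.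

Now the reaction energies. The level of the geometries has a -3.2 kcal/mol reaction energy in electronic energy between the separate, relaxed molecules of the two sides at B3LYP-D3(BJ)/def2-SVP in the gas phase. With the basis set changed, the step has a -5.1 kcal/mol reaction energy in electronic energy between the separate, relaxed molecules of the two sides at B3LYP-D3(BJ)/6-31G(d)//B3LYP-D3(BJ)/def2-SVP in the gas phase. With the functional changed, the step has a -11.1 kcal/mol reaction energy in electronic energy between the separate, relaxed molecules of the two sides at PBE0-D3(BJ)/def2-SVP//B3LYP-D3(BJ)/def2-SVP in the gas phase.

Now the shifts against the level of the geometries, in the same order. With the basis set changed, from B3LYP-D3(BJ)/def2-SVP to B3LYP-D3(BJ)/6-31G(d)//B3LYP-D3(BJ)/def2-SVP the barrier, counted from the separated molecules, falls by 1.3 kcal/mol; both barriers are in electronic energy in the gas phase. With the functional changed, from B3LYP-D3(BJ)/def2-SVP to PBE0-D3(BJ)/def2-SVP//B3LYP-D3(BJ)/def2-SVP the barrier, counted from the separated molecules, falls by 3.7 kcal/mol; both barriers are in electronic energy in the gas phase.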